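`C[C:8]#[N+:1][O-:4].FC(F)(F)[N:9]=[CH2:7]`

A methyl group sits on C8 of the nitrile oxide `C[C:8]#[N+:1][O-:4]`, and a trifluoromethyl group sits on N9 of the imine `FC(F)(F)[N:9]=[CH2:7]`; C7, the other end of that imine, is a methylene end with two hydrogens and no further substituent. The whole step as drawn is `C[C:8]#[N+:1][O-:4].FC(F)(F)[N:9]=[CH2:7]>>C[C:8]1=[N:1][O:4][CH2:7][N:9]1C(F)(F)F`. The step drawn here, read from left to right, is a 1,3-dipolar cycloaddition of a nitrile oxide to an imine. The nitrile oxide is an open chain of three reacting atoms, C8, N1 and O4, with the methyl carbon attached at C8. A triple bond joins C8 to N1, and a single bond joins N1 to O4. N1 bears the formal positive charge, O4 bears the formal negative charge, and C8 carries no hydrogen. The imine brings two reacting atoms, N9 and C7, joined by a double bond. The three fluorine atoms stand on the carbon attached to N9, two bonds away from that nitrogen. Neither the methyl group nor the trifluoromethyl group has a bond that changes in this step. Two bonds form, and each links one molecule to the other. C8-N9 is a new bond between the substituted carbon of the nitrile oxide and the substituted nitrogen of the imine. O4-C7 is a new bond between the oxygen end and the methylene end. C8-N1 drops to a double bond, and N9-C7 drops to a single bond. The product `C[C:8]1=[N:1][O:4][CH2:7][N:9]1C(F)(F)F` contains a new ring of five atoms and carries no formal charges: C8 now bears the methyl group and a double bond to N1, C7 is a ring methylene between O4 and N9, and N9 bears the trifluoromethyl group between C7 and C8. Geometries from B3LYP-D3(BJ)/def2-SVP; on them electronic energies in the gas phase, barriers from the separated molecules. At B3LYP-D3(BJ)/def2-SVP this step's barrier is 5.0 kcal/mol, at ωB97M-V/def2-TZVP 7.8 kcal/mol: a move by +2.8 kcal/mol. Eight of ten of the 50 steps of its class computed alike show a move between +3.3 kcal/mol and +5.4 kcal/mol, with a median of +4.3 kcal/mol: this step lies under the lower end of that span. In eight of ten or more of these steps the class's median, added to the barrier at B3LYP-D3(BJ)/def2-SVP, gave the barrier at ωB97M-V/def2-TZVP to within 1.1 kcal/mol: on a next step of the class computed alike allow for that much. This step's own sum, 9.3 kcal/mol, misses its barrier at ωB97M-V/def2-TZVP by 1.5 kcal/mol: more than the allowance; taken as it is, the barrier at B3LYP-D3(BJ)/def2-SVP misses that at ωB97M-V/def2-TZVP by 2.8 kcal/mol; this step is one of the 50 steps counted.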